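`CC[C:3]1=[CH:8][CH:4]=[CH:6][CH2:9][S:5](=O)(=O)[CH2:1]1`

The bonds to look for are C9-S5 and C1-S5, and here is the reaction as drawn: `CC[C:3]1=[CH:8][CH:4]=[CH:6][CH2:9][S:5](=O)(=O)[CH2:1]1>>CC[C:3](/[CH:8]=[CH:4]\[CH:6]=[CH2:9])=[CH2:1].O=[S:5]=O`. The step drawn here, read from left to right, is a cheletropic loss of sulfur dioxide from a 2,7-dihydrothiepine 1,1-dioxide to a hexa-1,3,5-triene whose middle double bond is cis along the chain. What do you see in the reactant? You see a seven-membered ring of C3, C8, C4, C6, C9, S5 and C1, with S5 carrying two oxygens and standing between the methylene carbons C9 and C1. C3 carries the ethyl group, and C8, C4 and C6 bear one hydrogen each. Which bonds are lost? C9-S5 and C1-S5 both break, and S5 departs with its two oxygens as sulfur dioxide. Is any new pair of atoms joined? None is: the chain of the product runs C1, C3, C8, C4, C6, C9. Where do the double bonds stand? In the reactant you find them at C3-C8 and C4-C6. C9-C6 rises to a double bond at one end of the chain, C3-C1 rises to a double bond at the other, and C4-C8 rises to a double bond in the middle. C6-C4 and C8-C3 each drop to a single bond. A barrier is counted from the reactant at its lowest located minimum; the structures are the gas-phase ones throughout, and a solvent model is laid on them in single-point calculations; the level is B3LYP-D3(BJ)/def2-SVP throughout, and the kind of energy is electronic. This step's barrier is 20.6 kcal/mol in the gas phase and 21.2 kcal/mol in a conductor-like polarizable continuum model of toluene, and the shift is +0.6 kcal/mol. Taking the 137 counted steps of the class together, the barrier shifts by a median of +0.6 kcal/mol, in eight of ten steps by +0.1 kcal/mol to +0.8 kcal/mol; this step, itself counted, lies within that span. Where a further step of this class comes in, the barrier in the gas phase plus 0.6 kcal/mol serves as the estimate of the one in the conductor-like model of toluene; that estimate has a margin of 0.5 kcal/mol, the farthest that the span runs from its median; the margin is as wide as the shift scatters in the class and says nothing of a model's accuracy; more than half of the median shift is margin here (0.5 kcal/mol of 0.6 kcal/mol): the direction carries to a further step, the size much less so. Put to this step, the rule gives 20.6 kcal/mol plus 0.6 kcal/mol, or 21.2 kcal/mol: to the tenth the barrier computed in the conductor-like model of toluene; had nothing been added, 0.6 kcal/mol would lie between the two. This step's gas-phase barrier is better taken from ωB97M-V/def2-TZVP, which on the same geometries gives 37.3 kcal/mol.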